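Notes on one step: `CC/[N+:7]([O-:3])=[CH:1]/c1ccccc1.CO[C:4]#[CH:6]>>CC[N:7]1[O:3][C:4](OC)=[CH:6][C@H:1]1c1ccccc1`.

The forecaster thought of the methoxy group on C4 straight away: it should push electron density onto C6. As drawn, from left to right, this step is a 1,3-dipolar cycloaddition of a nitrone to an alkyne. Partner A is `CC/[N+:7]([O-:3])=[CH:1]/c1ccccc1`, which bears C1, O3 and N7, and partner B is `[CH:6]#[C:4]OC`, which bears C4 and C6. C1 carries the phenyl group, N7 the ethyl group and C6 a hydrogen. C1-C6 and O3-C4 are the two bonds that form, and a five-membered ring closes. C1-N7 drops to a single bond and C4-C6 to a double bond.

That push would make C6 the nucleophilic end of the alkyne and leave C4 to take the nitrone oxygen. The forecaster judged C1 to be the electrophilic end of the nitrone and O3 its electron-rich end. It reasoned that the main contact would be C6 reaching C1. The forecaster expected O3-C4 to trail C1-C6 in the mistaken belief that O3-C4 would join the two electron-rich ends (the electron-rich end of the alkyne is C6, not C4). The transition state should then be clearly asynchronous, with O3-C4 much the longer of the two.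

For the barrier the forecaster argued that the linear alkyne would have to bend. It reasoned that the nitrone would have to give up its conjugation with the phenyl ring. The forecaster thought the methoxy group on the alkyne should help by narrowing the frontier gap. The forecaster assumed an entropic penalty for drawing the two partners into one rigid arrangement. From these costs the forecaster inferred a figure for the barrier. The forecaster argued that the strong exothermicity should place the transition state before the midpoint of bond formation; it thought that the one bond pulled far in should offset this, and it judged the transition state central.

On to the optimised structure. The saddle point has a C1-C6 distance of 2.17 Å at the transition state. The forecast of 2.15 Å for C1-C6 proved 0.02 Å too short, which counts as a hit. For the other new bond the same structure has an O3-C4 distance of 2.16 Å. The forecast of 2.50 Å for O3-C4 proved 0.34 Å too long. The finished ring has a C1-C6 distance of 1.51 Å at the product end of the path and an O3-C4 distance of 1.36 Å.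

By bond order is meant the Wiberg bond order in the IAO basis, by charge the IAO charge, at B3LYP-D3(BJ)/def2-SVP. The two new bonds reach a C1-C6 bond order of 0.34 at the transition state and an O3-C4 bond order of 0.28. The bonds already in place show a C1-N7 bond order of 1.34, a C6-C4 bond order of 2.36 and an N7-O3 bond order of 1.18. In terms of progress, C1-C6 has made 34% of its change in bond order, and O3-C4 has made 27% of its change in bond order. On average the two forming bonds stand at 31% of their change in bond order. The blind forecast that the transition state would be central does not hold: the transition state is early.

The energies come last. Unless something else is named, an energy here is a free energy (low modes after Grimme, 1 atm) at ωB97M-V/def2-TZVP on geometries from B3LYP-D3(BJ)/def2-SVP in the gas phase and a barrier is counted from the complex of the two partners. The energy bill starts with distortion: the electronic distortion energy of partner A at B3LYP-D3(BJ)/def2-SVP in the gas phase, 15.5 kcal/mol, is larger than that of partner B, 12.9 kcal/mol. Set against that stands an electronic interaction energy of -17.9 kcal/mol between the two distorted partners at the transition state at B3LYP-D3(BJ)/def2-SVP in the gas phase. In the calculation, the 15.5 kcal/mol of electronic energy to distort partner A, the 12.9 kcal/mol of electronic energy to distort partner B and the electronic interaction energy of -17.9 kcal/mol between them add up to the barrier of 10.5 kcal/mol in electronic energy above the separated molecules at B3LYP-D3(BJ)/def2-SVP in the gas phase. Over the whole step the calculation gives a reaction energy of -43.5 kcal/mol in free energy (low modes after Grimme, 1 atm) between the minima at the two ends of the path at ωB97M-V/def2-TZVP//B3LYP-D3(BJ)/def2-SVP in the gas phase. For the step, the computed climb is a barrier that comes to 23.7 kcal/mol in free energy (low modes after Grimme, 1 atm) above the complex of the two partners at ωB97M-V/def2-TZVP//B3LYP-D3(BJ)/def2-SVP in the gas phase. The blind forecast of 22.0 kcal/mol for the barrier in free energy (low modes after Grimme, 1 atm) above the complex of the two partners at ωB97M-V/def2-TZVP//B3LYP-D3(BJ)/def2-SVP in the gas phase proved 1.7 kcal/mol too low, which counts as a hit.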